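At the reactant end of the path, before any bond has started to change, there is a single molecule, and the step drawn from it runs `C/C(C1CCC1)=[C:4]1\[CH2:5][C:2](=O)[O:8]1>>CC(C1CCC1)=[C:4]=[O:8].O=[C:2]=[CH2:5]`. The step drawn here, read from left to right, is a [2+2] cycloreversion of a 4-alkylidene beta-lactone to two ketenes. The reactant `C/C(=[C:4]1\[CH2:5][C:2](=O)[O:8]1)C1CCC1` is built on a four-membered ring of C4, C5, C2 and O8, in that sequence, closed by a bond from O8 back to C4. C2 is the carbonyl carbon of the ring ester: it carries an oxygen outside the ring through a double bond, and it is joined to C5 and O8 through single bonds. C5 is a methylene group between C2 and C4. O8 is the ring oxygen, bonded to C2 and C4 alone. C4 is joined by single bonds to C5 and O8 and by a double bond to a carbon outside the ring, and it carries no hydrogen. That alkylidene carbon bears a methyl group and a cyclobutyl group. Apart from the carbonyl oxygen on C2, every group beyond hydrogen therefore stands at the alkylidene end of the molecule.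

Two bonds of the ring break in this step: C5-C4 breaks and C2-O8 breaks. These two share no atom, so the ring comes apart into two fragments of two ring atoms each, C4 with O8 and C2 with C5. No new bond forms between atoms that start unbonded. The two ring bonds that remain change their order: C5-C2 rises to a double bond and O8-C4 rises to a double bond. The fragment with C4 and O8 becomes `CC(=[C:4]=[O:8])C1CCC1`, a ketene in which C4 stands between O8 and the alkylidene carbon, which keeps its methyl and cyclobutyl groups. The fragment with C2 and C5 becomes `[CH2:5]=[C:2]=O`, the unsubstituted ketene, with C2 bonded to its carbonyl oxygen and C5 as the methylene end. The ring oxygen O8 thus ends in the substituted ketene, and the oxygen on C2 ends in the unsubstituted one. The path runs from the saddle point down to the reactant at one end and to the two ketenes at the other. How far have C5-C4 and C2-O8 come at that saddle point, and where does this step stand among its like?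

Counted from the minimum at the reactant end of the path, the energies are electronic, at B3LYP-D3(BJ)/def2-SVP in the gas phase; how far a bond has come is measured by the share made of its change in Wiberg bond order from end to end of the path. The barrier comes to 51.4 kcal/mol, the reaction energy to +27.0 kcal/mol. The saddle point in numbers: C5-C4 1.64 Å (bond order 0.73) and C2-O8 2.46 Å (bond order 0.14). On the mean the two breaking bonds have come 57% of their way at the saddle point; the 53 steps of its class computed alike show a median of 57%, eight of ten between 54% and 62%: this step lies inside that span. Up to a reaction energy of +24.5 kcal/mol, their median, these steps make up the less uphill half, with saddle points at a median of 60%; the other half at 56%: in this class the bonds have come further at the saddle points of the less uphill steps; this step is of the more uphill half. Three classes computed alike, in the order of their median reaction energies, each with that median and with the median of how far the bonds have come at its saddle points: 259 steps of the kind a 1,3-dipolar cycloaddition of an azomethine ylide to an alkene: -43.0 kcal/mol, 27%; 151 steps of the kind a transfer of two hydrogens from an amine borane to a carbonyl group: -16.4 kcal/mol, 38%; this step's own class, 53 steps: +24.5 kcal/mol, 57%. Of every 100 steps of this step's class 0 have the bond in C5-C4's place further along at the saddle point, 98 the one in C2-O8's place, and in 2 the two are level or no call can be made; in this step C2-O8 is the further along. A next step of this step's class has 5 points to allow for around the class's median: eight of ten or more of its steps keep within that.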